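How far along its path does the saddle point of this step lie, `CO[Si](OC)(OC)[C:6](=[CH2:8])/[CH:7]=[CH:3]\[CH3:5]>>CO[Si](OC)(OC)/[C:6]([CH3:8])=[CH:7]/[CH:3]=[CH2:5]`, and does it go with the other steps of its class?

Let us start with the bonds that have to be made and broken: H5-C5 breaks and H5-C8 forms. As drawn, from left to right, this step is a [1,5]-sigmatropic hydrogen shift.

Now read the two structures slowly. The reactant is a chain of five carbons, running C8, C6, C7, C3, C5, with a silicon atom attached to C6. That silicon carries three methoxy groups, so C6 bears a trimethoxysilyl group. C8 is a terminal methylene carbon, doubly bonded to C6. C7 and C3 each carry one hydrogen and are joined by the second double bond. C5 is a methyl carbon on C3, and H5 is one of its three hydrogens. The two double bonds are linked through the single bond C7-C6, so the reactant is a conjugated diene with a methyl group at one end. As drawn, C5 and C6 stand on the same side of the C3-C7 double bond.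

In the product the same five carbons stand in the same sequence, but the double bonds lie elsewhere. C5 is now a terminal methylene carbon with two hydrogens, doubly bonded to C3. C8 is now a methyl carbon on C6, with the former H5 among its three hydrogens. C6 and C7 are doubly bonded, and the single bond C3-C7 links the two double bonds, so the product is again a conjugated diene. As drawn, the silyl group and C3 stand on opposite sides of the C7-C6 double bond.

One hydrogen thus travels from one end of the chain to the other, and four carbon-carbon bonds change with it: C5-C3 rises to a double bond, C7-C6 rises to a double bond, C3-C7 drops to a single bond, and C6-C8 drops to a single bond.

What sits at the reacting atoms? C5, which gives up H5, bears hydrogens and its link to C3. C8, which receives H5, likewise bears hydrogens and its link to C6. The trimethoxysilyl group stands on C6, next to C8. C3 and C7, the inner atoms, each hold one hydrogen.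

How far a bond has come means the share that it has made of its change in Wiberg bond order between the path's two ends; energies are electronic, at B3LYP-D3(BJ)/def2-SVP, in the gas phase, counted from the minimum at the reactant end of the path. The barrier comes to 30.9 kcal/mol, the reaction energy to -0.7 kcal/mol. The saddle point has H5-C8 at 1.43 Å (bond order 0.46) and H5-C5 at 1.43 Å (bond order 0.47). On the mean the two forming and breaking bonds have come 50% of their way at the saddle point; the 508 steps of its class computed alike show a median of 49%, eight of ten between 47% and 51%: this step lies at the upper edge of that span, within a point of its end. Of these steps the half with a reaction energy of -3.4 kcal/mol or under has its saddle points at a median of 49%, the other half at 50%: within a point of each other: in this class the two halves do not part; this step is of the half with the higher reaction energies. Its class beside two others computed alike, in the order of their median reaction energies; each gives that median and the median of how far the bonds have come at the saddle points: a Diels-Alder reaction, 3,848 steps: -34.9 kcal/mol, 35%; a transfer of two hydrogens from formic acid to a carbonyl group, drawn as one step, 66 steps: -17.7 kcal/mol, 42%; this step's class, 508 steps: -3.4 kcal/mol, 49%. A next step of this step's class has 2 points to allow for around the class's median: eight of ten or more of its steps keep within that.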